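Which bonds change in `C[C:5](=[O:7])/[CH:6]=[C:2](/C(F)(F)F)[CH3:4]>>C/[C:5]([OH:7])=[CH:6]/[C:2](C(F)(F)F)=[CH2:4]`, and how high is its barrier?

The bond to be made is H4-O7, and the bond to be broken is H4-C4. The step drawn here, read from left to right, is a [1,5] sigmatropic shift of hydrogen from a methyl group, cis to the carbonyl group, to the oxygen of an enone or enal, giving a dienol. The reactant is an open-chain ketone. Its carbonyl carbon C5 carries a methyl group and the oxygen O7, and it is joined to C6, an alkene carbon bearing one hydrogen. C6 is double-bonded to C2. C2 bears a trifluoromethyl group and the methyl carbon C4, and H4 is one of the three hydrogens on C4. The reacting atoms form a chain from C4 through C2, C6 and C5 to O7. Along that chain, C4-C2 rises to a double bond, C2-C6 drops to a single bond, C6-C5 rises to a double bond, and C5-O7 drops to a single bond. The product is a dienol: O7 now bears the former H4 as a hydroxyl group on C5, and C4 is a methylene end on C2.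

Barriers from the reactant at its lowest located minimum, in electronic energy, in the gas phase, on geometries optimised at B3LYP-D3(BJ)/def2-SVP. Between B3LYP-D3(BJ)/def2-SVP and ωB97M-V/def2-TZVP this step's barrier moves by +2.7 kcal/mol: from 29.3 kcal/mol to 32.0 kcal/mol. The moves of 225 steps computed alike in its class have the median +2.9 kcal/mol; between +2.1 kcal/mol and +3.7 kcal/mol fall eight of ten moves: this step lies inside that span. For a next step of this class computed alike, add the class's median to its barrier at B3LYP-D3(BJ)/def2-SVP and allow 0.8 kcal/mol either way for the barrier at ωB97M-V/def2-TZVP: among the steps counted the allowance covered eight of ten or more. Left as they are, this step's two barriers are 2.7 kcal/mol apart; counting the median in, the sum is 32.2 kcal/mol, the distance 0.2 kcal/mol: within the allowance. This step belongs to the 225 steps counted.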